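What sits on the reacting atoms? The drawing settles that: `Clc1ccc([C:7]#[N+:6][S-:8])cc1.CS[CH:4]=[CH2:1]>>CS[C@@H:4]1[C:7](c2ccc(Cl)cc2)=[N:6][S:8][CH2:1]1`. C7 carries the chlorophenyl ring and is bonded to N6, which is bonded to S8. C4 carries the methylthio group, while C1 is a bare methylene end. C7-C4 forms, S8-C1 forms, and C4-C1 drops to a single bond. C7-N6 is drawn triple on the left and double on the right. The product is a five-membered ring.

The step drawn here, read from left to right, is a 1,3-dipolar cycloaddition of a nitrile sulfide to an alkene.

Which end of the alkene meets which end of the dipole, and what should that cost? The forecaster reasoned that the methylthio group would make C1 the nucleophilic end of the alkene. It reasoned that the electrophilic C7 should seek C1, and that the drawn pairing of C7 with C4 would be the mismatched orientation. The forecaster expected this to add to the barrier, but it reasoned that a high-energy dipole should still react readily. For the overall energy the forecaster reasoned that a weak charge-separated dipole and a pi bond would give way to two new single bonds and a carbon-nitrogen double bond. It thought the weak nitrogen-sulfur bond of the ring would temper that gain.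

Any number needs its terms fixed beforehand: the level is ωB97M-V/def2-TZVP//B3LYP-D3(BJ)/def2-SVP in the gas phase and the energies are given in electronic energy, unless something else is named; a barrier is counted from the separated molecules. How high is the saddle point? The calculation finds a barrier in electronic energy above the separated molecules at ωB97M-V/def2-TZVP//B3LYP-D3(BJ)/def2-SVP in the gas phase that comes to 10.7 kcal/mol. Concerning that height, the blind forecast of 13.0 kcal/mol for the barrier in electronic energy above the separated molecules at ωB97M-V/def2-TZVP//B3LYP-D3(BJ)/def2-SVP in the gas phase was 2.3 kcal/mol too high.

Is a bare electronic figure enough? Next comes a barrier in electronic energy with zero-point energy above the separated molecules at ωB97M-V/def2-TZVP//B3LYP-D3(BJ)/def2-SVP in the gas phase that comes to 11.6 kcal/mol. After it stands a barrier in enthalpy above the separated molecules at ωB97M-V/def2-TZVP//B3LYP-D3(BJ)/def2-SVP in the gas phase that comes to 11.2 kcal/mol.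

What a rate answers to is the gap between the saddle point and the starting point of the count, with thermal motion and disorder included. Which treatment of it, though? The harmonic treatment yields a barrier in free energy (harmonic, 1 atm) above the separated molecules at ωB97M-V/def2-TZVP//B3LYP-D3(BJ)/def2-SVP in the gas phase that comes to 24.2 kcal/mol. Its companion is a barrier in free energy (low modes after Grimme, 1 atm) above the separated molecules at ωB97M-V/def2-TZVP//B3LYP-D3(BJ)/def2-SVP in the gas phase that comes to 24.8 kcal/mol. The standard state still has to be named, and here the computed values are a barrier in free energy (harmonic, 1 M) above the separated molecules at ωB97M-V/def2-TZVP//B3LYP-D3(BJ)/def2-SVP in the gas phase that comes to 22.3 kcal/mol and a barrier in free energy (low modes after Grimme, 1 M) above the separated molecules at ωB97M-V/def2-TZVP//B3LYP-D3(BJ)/def2-SVP in the gas phase that comes to 22.9 kcal/mol.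

From where should the count begin? The two partners also form a complex, and from that minimum the calculation has a barrier in electronic energy above the complex of the two partners at ωB97M-V/def2-TZVP//B3LYP-D3(BJ)/def2-SVP in the gas phase that comes to 18.0 kcal/mol. Beside it stands a barrier in free energy (low modes after Grimme, 1 M) above the complex of the two partners at ωB97M-V/def2-TZVP//B3LYP-D3(BJ)/def2-SVP in the gas phase that comes to 19.7 kcal/mol. How far apart do the two zeros lie? Counted from the complex of the two partners the barrier in electronic energy at B3LYP-D3(BJ)/def2-SVP in the gas phase is 9.6 kcal/mol higher than counted from the separated molecules. Keep basis-set superposition in mind: with a double-zeta basis, partners that sit close use each other's basis functions, so the complex and the saddle point both come out a few kcal/mol too low relative to the separated molecules.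

Where does the step lead? The path shows a -44.1 kcal/mol reaction energy in electronic energy between the minima at the two ends of the path at ωB97M-V/def2-TZVP//B3LYP-D3(BJ)/def2-SVP in the gas phase. The same path has a -35.1 kcal/mol reaction energy in electronic energy between the minima at the two ends of the path at B3LYP-D3(BJ)/def2-SVP in the gas phase. The two sides show a -51.3 kcal/mol reaction energy in electronic energy between the separate, relaxed molecules of the two sides at ωB97M-V/def2-TZVP//B3LYP-D3(BJ)/def2-SVP in the gas phase. The blind forecast of -42.0 kcal/mol for the reaction energy in electronic energy between the separate, relaxed molecules of the two sides at ωB97M-V/def2-TZVP//B3LYP-D3(BJ)/def2-SVP in the gas phase was 9.3 kcal/mol too high.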